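`C=[C:4](C)[O:2][CH2:8]/[N:7]=C/O`

The reacting chain runs through C4, O2, C8 and N7. C4 is a carbon of a carbon-carbon double bond; it carries a methyl group and a terminal methylene, and its remaining bond goes to O2. O2 links C4 to the methylene carbon C8 and carries no hydrogen. C8 is bound in turn to N7, the nitrogen of a carbon-nitrogen double bond whose carbon bears a hydroxyl group.

The reaction as drawn is `C=[C:4](C)[O:2][CH2:8]/[N:7]=C/O>>[O:2]=[CH2:8].C=[C:4](C)/[N:7]=C\O`. In the same step C4-N7 forms, C4-O2 and C8-N7 break, and C8-O2 rises to a double bond. Two bonds break and one forms, and one molecule gives two. O2 and C8 leave as `C=O`, and what remains, with C4 now on N7, is `C=C(C)/N=C\O`. The methyl group, the terminal methylene and the hydroxyl group stand on both sides of the arrow. The reacting atoms form a ring of four atoms at the transition state.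

From these structures one would expect a thermal shift of C4 across such a ring to be electronically disfavoured. The barrier should exceed that of a six-centre sigmatropic process. The forecaster reasoned that the substituents would help only a little. O2 was mistakenly expected to stabilise positive character on C4 as C4-O2 stretched; as the leaving group, it takes the bonding pair away from C4. The hydroxyl group should make N7 a somewhat better nucleophile. The forecaster thought that the lone pair on N7 could begin bonding to C4 while O2 departed. It pictured the motion of C4 as the opening event, with C4-O2 stretching and C4-N7 forming in a transient arrangement. In that arrangement N7 would be quaternary-like and O2 would be alkoxide-like on C8. The forecaster argued that C8-N7 would break only after this, pushed out by O2 as the carbonyl formed. It concluded that C4-O2 would change before C8-N7, that the single transition state would sit near the middle of the path, and that the path would run in two stages through one saddle point. The barrier was expected to reflect a four-centre process moderated by the heteroatoms.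

The path can now be followed from the reactant end. For the energies that come next, the level is B3LYP-D3(BJ)/def2-SVP in the gas phase and the energies are given in electronic energy, unless something else is named; a barrier is counted from the minimum at the reactant end of the path. For the description of the bonds, the bond orders are of Wiberg's kind, in the IAO basis and the charges are IAO charges.

Any account of the path begins with the atoms of the ring near the start of the stretch. 3% into the stretch of the path in which the bonds change, the electronic energy at B3LYP-D3(BJ)/def2-SVP in the gas phase stands at 29.1 kcal/mol above the minimum at the reactant end of the path; C4-N7 is 2.13 Å long (bond order 0.08), C4-O2 is 1.45 Å long (0.93), C8-N7 is 1.42 Å long (1.03).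

Where along this stretch does the saddle point stand? The transition state comes at 35% of the stretch of the path in which the bonds change. The blind forecast that the transition state would be central holds: judged by how far the bond changes have come, the transition state is central.

Its height in the calculation is a 65.6 kcal/mol barrier in electronic energy above the minimum at the reactant end of the path at B3LYP-D3(BJ)/def2-SVP in the gas phase. Beside it stands a 66.2 kcal/mol barrier in electronic energy above the minimum at the reactant end of the path at ωB97M-V/def2-TZVP//B3LYP-D3(BJ)/def2-SVP in the gas phase. The blind forecast of 42.0 kcal/mol for the barrier in electronic energy above the minimum at the reactant end of the path at B3LYP-D3(BJ)/def2-SVP in the gas phase came out 23.6 kcal/mol too low.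

Beyond the saddle point, attention moves to the contacts among C4, O2, C8 and N7. 51% into the stretch of the path in which the bonds change, the electronic energy at B3LYP-D3(BJ)/def2-SVP in the gas phase stands at 55.2 kcal/mol above the minimum at the reactant end of the path; C4-N7 is 1.54 Å long (bond order 0.87), C4-O2 is 2.06 Å long (0.17), C8-N7 is 1.55 Å long (0.77). At 51% of that stretch the path is not yet at its end: the energy there lies 44.4 kcal/mol above the minimum at the product end of the path. The calculation gives a 10.8 kcal/mol reaction energy in electronic energy between the minima at the two ends of the path at B3LYP-D3(BJ)/def2-SVP in the gas phase.

Do the bonds change together or one after the other? C4-N7 reaches half of its change at 30% of the stretch of the path in which the bonds change. For the bond leaving C4, C4-O2 reaches half of its change at 32% of that stretch. On the side of the methylene carbon, C8-N7 reaches half of its change at 67% of that stretch. Along the path C4-N7 changes before C8-N7.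

Each bond at C4 can also be set against the bond between C8 and N7 at the saddle point. At the transition state, C8-N7 is less advanced than C4-N7, and C4-O2 is further along than C8-N7 at the transition state. On the sequence of the two breaking bonds, the blind forecast that C4-O2 would change before C8-N7 along the path holds: along the path C8-N7 lags behind C4-O2. As for the shape of the path, the forecast that the path would run in two stages does not hold: the path has a single stage.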